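How does this azine take up the alkene, and how high is the climb?

Start with the groups on the reacting atoms. The azine `C[c:10]1[n:1][cH:7][cH:5][n:11][n:3]1` is a six-membered ring. C10 carries a methyl group and stands between N1 and N3, while C5 carries a hydrogen and stands between C7 and N11. In the alkene `CC(C)[C:2](C)=[CH2:8]`, C2 carries a methyl group and an isopropyl group, and C8 is a methylene end.

Drawn in full, the step is `C[c:10]1[n:1][cH:7][cH:5][n:11][n:3]1.CC(C)[C:2](C)=[CH2:8]>>CC(C)[C@:2]1(C)[C@H:5]2[CH:7]=[N:1][C@:10](C)([N:3]=[N:11]2)[CH2:8]1`.

As drawn, from left to right, this step is a Diels-Alder reaction of an azine with an alkene.

The new bonds are C10-C8 and C5-C2. C10 and C5 stand opposite each other in the ring, so the two alkene carbons bridge it.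

From these structures one would expect electrons to flow from the alkene into the ring. The forecaster reasoned that the three ring nitrogens would leave the ring electron-poor. It reasoned that the alkyl groups on C2 would make C8 the more nucleophilic alkene carbon. C10 between two nitrogens should be the most electron-deprived ring carbon. C10-C8 was therefore expected to change before C5-C2. The forecaster argued that the quaternary carbon forming at C2 would hold C5-C2 back as well. The forecaster judged the polarization of the alkene to be moderate, and it expected a single transition state with no intermediate. That transition state should lie at a central point on the way. The forecaster thought that an alkene with alkyl groups alone and a methyl-bearing ring carbon would be a sluggish pair, and it expected a barrier to match.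

Now to the calculation, with a word on conventions: unless something else is named, an energy here is an electronic energy at B3LYP-D3(BJ)/def2-SVP in the gas phase, and a barrier is counted from the complex of the two partners. In the same way, by bond order is meant the Wiberg bond order in the IAO basis, by charge the IAO charge.

Watch the atoms C10, C8, C5 and C2 along the path: at 1% of the stretch of the path in which the bonds change the electronic energy at B3LYP-D3(BJ)/def2-SVP in the gas phase is 11.3 kcal/mol above the complex of the two partners, with C10-C8 at 2.58 Å (bond order 0.06), C5-C2 at 2.74 Å (0.04). Keep the same two contacts, C10-C8 and C5-C2, in view: at 51% of that stretch the energy is 25.7 kcal/mol, with C10-C8 at 2.10 Å (bond order 0.39), C5-C2 at 2.25 Å (0.32).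

At 51% of that stretch the path is not yet at its end: the energy there lies 28.2 kcal/mol above the minimum at the product end of the path. The step has a reaction energy in electronic energy between the minima at the two ends of the path at B3LYP-D3(BJ)/def2-SVP in the gas phase that comes to -2.5 kcal/mol.

Where does the transition state lie? The transition state lies at 55% of the stretch of the path in which the bonds change. The blind forecast that the transition state would be central holds: the two forming bonds have made 44% of their change in bond order at the transition state, on average: by that measure (under 40% early, over 60% late) it is central; where it lies on the way, in per cent of the stretch, is another measure.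

How high is the climb? The calculation gives a barrier in electronic energy above the complex of the two partners at ωB97M-V/def2-TZVP//B3LYP-D3(BJ)/def2-SVP in the gas phase that comes to 27.8 kcal/mol. On the path itself stands a barrier in electronic energy above the complex of the two partners at B3LYP-D3(BJ)/def2-SVP in the gas phase that comes to 26.0 kcal/mol. The blind forecast of 27.0 kcal/mol for the barrier in electronic energy above the complex of the two partners at B3LYP-D3(BJ)/def2-SVP in the gas phase lies 1.0 kcal/mol over the calculated value and counts as a hit.

Do C10-C8 and C5-C2 change one after the other? The blind forecast that C10-C8 would change before C5-C2 along the path has the numbers leaning its way: they put C10-C8 ahead, though not by enough on every measure for a firm call.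

For the shape of the path, the forecast that the path would run in one stage holds: the path has a single stage. With the geometries unchanged, a better level, ωB97M-V/def2-TZVP, gives this step a reaction energy of -8.7 kcal/mol.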